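Question: how high is the barrier of the cycloaddition `CS[c:9]1o[cH:7][cH:3][cH:6]1.O=C(C(F)(F)F)[CH:4]=[CH2:8]>>CS[C@@:9]12O[C@@H:7]([CH:3]=[CH:6]1)[CH2:8][C@@H:4]2C(=O)C(F)(F)F`, and what does that number depend on?

Start from the structures as drawn. The furan `CS[c:9]1[cH:6][cH:3][cH:7]o1` carries a methylthio group on C9, next to the ring oxygen, while C7, C3 and C6 bear hydrogen. In the enone `[CH2:8]=[CH:4]C(=O)C(F)(F)F` the trifluoroacetyl group sits on C4, and C8 is the free methylene end. The bonds C9-C4 and C7-C8 form. In the same step C6-C3 rises to a double bond, while C9-C6, C3-C7 and C4-C8 each drop to a single bond. The reacting atoms make a ring of six atoms at the transition state, which is exo with the enone s-cis. The ring oxygen ends as the bridge of the product `CS[C@@]12C=C[C@@H](C[C@@H]1C(=O)C(F)(F)F)O2`.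

The forecaster reasoned that the methylthio group acts as a donor on the four-carbon partner and that the trifluoroacetyl group acts as a strong acceptor on the alkene. It reasoned that joining C7 to C8 and C9 to C4 pairs the large orbital coefficients, so the climb should be easier than for an unsubstituted pair. For the reaction energy the forecaster thought that two new carbon-carbon single bonds are paid for with the furan's ring stabilisation and with the cost of the bicyclic frame, so the step should be only mildly downhill.

Before any energy, the convention: the level is ωB97M-V/def2-TZVP//B3LYP-D3(BJ)/def2-SVP in the gas phase and the energies are given in electronic energy, unless something else is named; a barrier is counted from the separated molecules. With that convention the saddle point stands for an 11.6 kcal/mol barrier in electronic energy above the separated molecules at ωB97M-V/def2-TZVP//B3LYP-D3(BJ)/def2-SVP in the gas phase. On the height of the climb, the blind forecast of 14.0 kcal/mol for the barrier in electronic energy above the separated molecules at ωB97M-V/def2-TZVP//B3LYP-D3(BJ)/def2-SVP in the gas phase lies 2.4 kcal/mol over the calculated value. The product side comes with a -13.1 kcal/mol reaction energy in electronic energy between the separate, relaxed molecules of the two sides at ωB97M-V/def2-TZVP//B3LYP-D3(BJ)/def2-SVP in the gas phase. The blind forecast of -13.0 kcal/mol for the reaction energy in electronic energy between the separate, relaxed molecules of the two sides at ωB97M-V/def2-TZVP//B3LYP-D3(BJ)/def2-SVP in the gas phase lies 0.1 kcal/mol over the calculated value and counts as a hit.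

Now the starting point of the count. The two partners form a complex, and from that zero the same saddle point means a 16.9 kcal/mol barrier in electronic energy above the complex of the two partners at ωB97M-V/def2-TZVP//B3LYP-D3(BJ)/def2-SVP in the gas phase. At the geometry's own level, counted from the complex of the two partners the barrier in electronic energy at B3LYP-D3(BJ)/def2-SVP in the gas phase is 9.8 kcal/mol higher than counted from the separated molecules. Keep basis-set superposition in mind: with a double-zeta basis, partners that sit close use each other's basis functions, so the complex and the saddle point both come out a few kcal/mol too low relative to the separated molecules.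

Next the level of theory, with the structures unchanged: on the geometries optimised at B3LYP-D3(BJ)/def2-SVP, the saddle point's and those of the minima on both sides, the barrier in electronic energy above the separated molecules in the gas phase comes to 3.7 kcal/mol at B3LYP-D3(BJ)/def2-SVP, 4.2 kcal/mol at B3LYP-D3(BJ)/6-31G(d), 5.3 kcal/mol at PBE0-D3(BJ)/def2-TZVP, 10.3 kcal/mol at ωB97X-D/6-311+G(d,p) and 11.6 kcal/mol at ωB97M-V/def2-TZVP. Against the geometry's own level, going from B3LYP-D3(BJ)/def2-SVP to B3LYP-D3(BJ)/6-31G(d)//B3LYP-D3(BJ)/def2-SVP, in electronic energy in the gas phase, moves the barrier, counted from the separated molecules, by 0.5 kcal/mol, which counts as about the same. With another functional and a triple-zeta basis, going from B3LYP-D3(BJ)/def2-SVP to PBE0-D3(BJ)/def2-TZVP//B3LYP-D3(BJ)/def2-SVP, in electronic energy in the gas phase, raises the barrier, counted from the separated molecules, by 1.5 kcal/mol. Finally, going from B3LYP-D3(BJ)/def2-SVP to ωB97X-D/6-311+G(d,p)//B3LYP-D3(BJ)/def2-SVP, in electronic energy in the gas phase, raises the barrier, counted from the separated molecules, by 6.6 kcal/mol.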